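`C[O:1][C@@:7]1(CC2CCCC2)[N:5]=[N:4]1`

A methoxy group and a cyclopentylmethyl group sit on the same ring carbon, C7, in `C[O:1][C@@:7]1(CC2CCCC2)[N:5]=[N:4]1>>C[O:1][C:7]CC1CCCC1.[N:5]#[N:4]`. As drawn, from left to right, this step is a loss of dinitrogen from a diazirine to a carbene.

The reactant holds a three-membered ring. Its members are C7, N4 and N5. N4 and N5 carry no hydrogen and no group of any kind, and the double bond N5-N4 joins them. C7 is tied to each nitrogen by a single bond, C7-N4 and C7-N5, and these are two of the four bonds at C7. The other two point out of the ring in the drawing's plain sense of leading to the substituents. One is O1-C7, where O1 is the methoxy oxygen and bears a methyl group on its other side. The other runs to a methylene carbon with two hydrogens, and that carbon links C7 to a cyclopentane ring. This ring has five carbons, all joined by single bonds, and none of them is a reacting atom. C7 itself bears no hydrogen.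

Two bonds break in this step: C7-N5 and C7-N4. Both belong to the three-membered ring, and with them the ring is lost. N5-N4 rises to a triple bond. As drawn, no new bond forms between atoms that were apart in the reactant. What stands on the right is two separate molecules. In `[N:5]#[N:4]`, N4 and N5 are bonded to each other and to nothing else. In `C[O:1][C:7]CC1CCCC1`, C7 now bears just two groups, the methoxy oxygen O1 and the methylene carbon, and it is drawn with O1-C7 as a single bond, as on the left.

Counted from the reactant at its lowest located minimum; in this class one molecule passes through the saddle point; all at B3LYP-D3(BJ)/def2-SVP, geometries and harmonic frequencies too, as an ideal gas at 298.15 K and 1 atm. A Gibbs free energy of activation adds to the electronic barrier the changes in zero-point energy, thermal enthalpy and, times minus the temperature, entropy. The barrier goes from 28.1 kcal/mol in electronic energy to 27.9 kcal/mol in free energy: by -0.2 kcal/mol. In the 53 reactions counted for this class the median correction is -2.1 kcal/mol, four in five from -2.8 kcal/mol to -1.3 kcal/mol; here it lies over that range. Among these reactions a correction of -2.1 kcal/mol brought the electronic barrier to the one in free energy, within a margin of 0.8 kcal/mol, in at least four cases in five. Here: 26.0 kcal/mol with the median correction, 27.9 kcal/mol by the calculation: 1.9 kcal/mol apart, outside the margin.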